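`COc1cccc([N:4]([SiH3:3])[C:8](C)=[O:9])c1>>COc1cccc(/[N:4]=[C:8](\C)[O:9][SiH3:3])c1`

`CC[N:4]([SiH3:3])[C:8](C)=[O:9]>>CC/[N:4]=[C:8](\C)[O:9][SiH3:3]`

Each of the two reactions drawn here, read from left to right, is a 1,3-shift of a silyl group from nitrogen to oxygen.

Same in the 3-methoxyphenyl member and the ethyl member: the core of the molecule. N4 carries the silyl group through Si3, and also an acetyl group, whose carbonyl carbon is C8, with a methyl group on it and a double bond to O9. Each reactant is an amide with silicon on its nitrogen. The reacting atoms are the same four in both: Si3, N4, C8 and O9. Si3-O9 forms and Si3-N4 breaks. N4-C8 rises to a double bond and C8-O9 drops to a single bond. What's changed is one group, the third substituent on N4. In the 3-methoxyphenyl member that's a benzene ring bonded to N4 through a ring carbon, with a methoxy group meta to that carbon. In the ethyl member it's a two-carbon chain bonded to N4 through its methylene carbon. Either way the group sits directly on a reacting atom, N4, the atom whose bond to Si3 breaks. Products: each is a silyl imidate, with N4 bonded to C8 and to the varied group, and O9 between C8 and Si3.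

The geometries come from B3LYP-D3(BJ)/def2-SVP for both levels; all barriers here are electronic energies in the gas phase; gaps of 1.0 kcal/mol or less are left uncalled; both members' barriers are counted from the reactant at its lowest located minimum. At B3LYP-D3(BJ)/def2-SVP the calculation gives 12.2 kcal/mol for the 3-methoxyphenyl member and 13.6 kcal/mol for the ethyl member; the gap is 1.4 kcal/mol, and the lower barrier is the 3-methoxyphenyl member's. At ωB97M-V/def2-TZVP, the 3-methoxyphenyl member has a barrier of 10.4 kcal/mol and the ethyl member one of 11.3 kcal/mol; at 0.9 kcal/mol apart the two are too close to call. Between B3LYP-D3(BJ)/def2-SVP and ωB97M-V/def2-TZVP the two barriers move by -1.8 kcal/mol (the 3-methoxyphenyl member) and -2.3 kcal/mol (the ethyl member); the ethyl member's barrier less the 3-methoxyphenyl member's makes a gap of +1.4 kcal/mol before the change and of +0.9 kcal/mol after, a move of 0.5 kcal/mol. Taking the counted pairs of the class together, 244 pairs of 171 reactions, a barrier's move has a median size of 2.1 kcal/mol, a gap's move one of 0.4 kcal/mol, and eight of ten gaps move by no more than 0.8 kcal/mol; the order that is called at B3LYP-D3(BJ)/def2-SVP, in 162 pairs, stands at ωB97M-V/def2-TZVP in 134, is turned round in none and is too close to call in 28; this pair is one of those counted. With a further pair of the class in view, the estimate of the gap at ωB97M-V/def2-TZVP is the gap at B3LYP-D3(BJ)/def2-SVP, to within 0.8 kcal/mol in eight cases of ten; the barriers themselves move at least twice as far: 2.1 kcal/mol in the median against 0.4 kcal/mol; what is counted is what the change of level does to a pair's gap, not the error of either level. With 0.5 kcal/mol, the move of this pair's gap lies within the allowance of 0.8 kcal/mol; and the order that is called at B3LYP-D3(BJ)/def2-SVP cannot be called at ωB97M-V/def2-TZVP.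

How often such an estimate holds was counted on some computed cases of the class; for further cases it may hold less often.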